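Student: How does this sulfur ring come open, and how high is the climb on the way?

Tutor: Let us begin with the drawing: `COC(=O)O[C:5]1=[CH:2][CH:1]=[CH:7][S:4][C:9]1(C)C>>COC(=O)O[C:5](/[CH:2]=[CH:1]\[CH:7]=[S:4])=[C:9](C)C`. C9 is the saturated ring carbon, and it bears two methyl groups. Its neighbours in the ring are S4 and C5. C5 bears the oxygen of the methyl carbonate group, while C2, C1 and C7 each carry one hydrogen. The drawn ring has six members. Its two double bonds are C5-C2 and C1-C7. The methyl carbonate group stays on C5 on both sides of the arrow, and the two methyl groups stay on C9. On the right of the arrow the chain is open, with S4 at its end, bonded only to C7.

S4-C9 breaks. C9-C5, C2-C1 and S4-C7 rise to a double bond. C5-C2 and C1-C7 drop to a single bond. As drawn, from left to right, this step is a six-electron ring opening of a 2H-thiopyran, in which the bond from sulfur to the saturated ring carbon breaks, to an open-chain thiocarbonyl compound with a cis middle double bond.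

The forecaster reasoned that a thiocarbonyl would be a poor sink for a double bond compared with a carbon-carbon double bond. The open form should then lie uphill of the ring. The forecaster expected a barrier somewhat above what an all-carbon or oxygen analogue would need. The forecaster reasoned that an uphill step should have a transition state resembling the open form. S4-C9 should be largely broken there, which would make the transition state late. The forecaster pictured one concerted event with no intermediate, so the path should run in one stage.

Now to the calculation. For everything below, what follows is electronic energy at B3LYP-D3(BJ)/def2-SVP in the gas phase, with each barrier counted from the minimum at the reactant end of the path, wherever nothing else is named. Likewise, charges are IAO charges and bond orders are Wiberg bond orders in the IAO basis.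

The bond to watch is S4-C9: the point at 2% of the stretch of the path in which the bonds change has an electronic energy at B3LYP-D3(BJ)/def2-SVP in the gas phase of 7.7 kcal/mol above the minimum at the reactant end of the path, with 1.97 Å for S4-C9 (bond order 0.89).

Where does the transition state lie? The transition state lies at 64% of the stretch of the path in which the bonds change. The blind forecast that the transition state would be late holds: early or late is judged here by the bond order: the breaking bond has come 73% of its way at the transition state (early under 40%, late over 60%), which makes it late; the place on the way, in per cent of the stretch, is a second measure.

How high is the transition state? The calculation gives a 32.0 kcal/mol barrier above the minimum at the reactant end of the path, in electronic energy at ωB97M-V/def2-TZVP//B3LYP-D3(BJ)/def2-SVP in the gas phase. The path itself has a 23.5 kcal/mol barrier above the minimum at the reactant end of the path, in electronic energy at B3LYP-D3(BJ)/def2-SVP in the gas phase. The blind forecast of 28.0 kcal/mol for the barrier in electronic energy above the minimum at the reactant end of the path at B3LYP-D3(BJ)/def2-SVP in the gas phase came out 4.5 kcal/mol too high.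

And the shape of the profile? The blind forecast that the path would run in one stage holds: the path has a single stage.

Return to S4-C9 once more: the point at 98% of the stretch of the path in which the bonds change has an electronic energy at B3LYP-D3(BJ)/def2-SVP in the gas phase of 21.7 kcal/mol above the minimum at the reactant end of the path, with 2.96 Å for S4-C9 (bond order 0.09). At 98% of that stretch the path is not yet at its end: the energy there lies 3.7 kcal/mol above the minimum at the product end of the path. The step has an 18.0 kcal/mol reaction energy between the minima at the two ends of the path, in electronic energy at B3LYP-D3(BJ)/def2-SVP in the gas phase.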